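The step is drawn as `CO[C:1]([CH-:4][N+:10](C)=[CH2:9])=[C:8](C)[CH3:2]>>CO/[C:1](=[CH:4]/[N:10](C)[CH3:9])[C:8](C)=[CH2:2]`. C1 bears a methoxy group and is double-bonded to C8, which carries two methyl groups; one of these is C2, the carbon that holds H2. C1 is also bonded to C4, the carbon with the formal negative charge. C4 is bonded to N10, which has the formal positive charge, a methyl group and a double bond to the methylene carbon C9. The chain C2, C8, C1, C4, N10, C9 links the carbon that gives up the hydrogen to the carbon that receives it.

As drawn, from left to right, this step is a [1,6] shift of hydrogen from a methyl group, cis to the dipole on the far carbon of the vinyl group, to the methylene end of a vinyl azomethine ylide, giving an N-methyl-1-aminodiene. In the drawing, H2-C2 breaks and H2-C9 forms. C2-C8 rises to a double bond, as does C1-C4, while C8-C1 and N10-C9 each drop to a single bond. The formal charges of the reactant are gone from the product.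

How high is the saddle point of this shift? And what does that height depend on, once the kind of energy and the starting point of the count are named?

Unless something else is named, barriers are counted from the reactant at its lowest located minimum and given in electronic energy, in the gas phase, at ωB97M-V/def2-TZVP//B3LYP-D3(BJ)/def2-SVP. On this footing, the shift faces a barrier that comes to 11.0 kcal/mol above the reactant at its lowest located minimum, in electronic energy at ωB97M-V/def2-TZVP//B3LYP-D3(BJ)/def2-SVP in the gas phase.

Bare electronic energy is only the opening entry among the kinds of energy that can be quoted for one saddle point. Zero-point energy is the vibrational energy that a molecule retains even in its lowest vibrational state. With this term, the step has a barrier that comes to 8.9 kcal/mol above the reactant at its lowest located minimum, in electronic energy with zero-point energy at ωB97M-V/def2-TZVP//B3LYP-D3(BJ)/def2-SVP in the gas phase. Passing to enthalpy, the calculation arrives at a barrier that comes to 8.2 kcal/mol above the reactant at its lowest located minimum, in enthalpy at ωB97M-V/def2-TZVP//B3LYP-D3(BJ)/def2-SVP in the gas phase. The next entry is a barrier that comes to 9.6 kcal/mol above the reactant at its lowest located minimum, in free energy (harmonic, 1 atm) at ωB97M-V/def2-TZVP//B3LYP-D3(BJ)/def2-SVP in the gas phase. The treatment of the low modes gives a further entry, a barrier that comes to 9.7 kcal/mol above the reactant at its lowest located minimum, in free energy (low modes after Grimme, 1 atm) at ωB97M-V/def2-TZVP//B3LYP-D3(BJ)/def2-SVP in the gas phase. The standard state remains to be changed. For the harmonic treatment, the step then has a barrier that comes to 9.6 kcal/mol above the reactant at its lowest located minimum, in free energy (harmonic, 1 M) at ωB97M-V/def2-TZVP//B3LYP-D3(BJ)/def2-SVP in the gas phase. With the low modes treated as before, the step has a barrier that comes to 9.7 kcal/mol above the reactant at its lowest located minimum, in free energy (low modes after Grimme, 1 M) at ωB97M-V/def2-TZVP//B3LYP-D3(BJ)/def2-SVP in the gas phase.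

From where is the count taken? This step has one reactant, so separated partners play no part. The reactant's lowest minimum has been the zero up to here. The minimum at the reactant end of the path offers a second starting point. Counted from that point, the shift has a barrier that comes to 10.5 kcal/mol above the minimum at the reactant end of the path, in electronic energy at ωB97M-V/def2-TZVP//B3LYP-D3(BJ)/def2-SVP in the gas phase.

Where does the step lead, once the former H2 stands on C9? The step has a reaction energy that comes to -21.6 kcal/mol between the minima at the two ends of the path, in electronic energy at ωB97M-V/def2-TZVP//B3LYP-D3(BJ)/def2-SVP in the gas phase. It also has a reaction energy that comes to -19.1 kcal/mol between the minima at the two ends of the path, in electronic energy at B3LYP-D3(BJ)/def2-SVP in the gas phase.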